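Question: for the fragmentation `[H]/[N:6]=[C:5](\N)[CH2:2][CH2:1][CH:4](C)C>>N[C:5]([NH2:6])=[CH2:2].C[C:4](C)=[CH2:1]`, how high is the barrier, and how do the changing bonds stand at the saddle point, set against a forecast made from the structures alone?

The forecaster saw the drawn structures, the list of bonds that change, the level of theory and the medium. It saw none of the energies, distances or bond orders of the calculation.

The drawing itself says this. The reactant `[H]/[N:6]=[C:5](\N)[CH2:2][CH2:1][CH:4](C)C` holds a chain from the imine nitrogen N6 over C5, C2 and C1 to C4, and C4 bears H4 and two methyl groups. Between reactant and products N6-H4 forms, C4-H4 breaks and C1-C2 breaks. C4-C1 rises to a double bond, C5-C2 rises to a double bond, and C5-N6 drops to a single bond. The products are `[CH2:2]=[C:5](N)[NH2:6]` and `[CH2:1]=[C:4](C)C`. The reacting atoms N6, C5, C2, C1, C4 and H4 form a ring of six atoms at the transition state.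

The forecaster reasoned that the diamino alkene would be the poorer tautomer of the amidine, so that the step should cost energy. From that cost, and from all changes happening in one cyclic motion, the forecaster concluded that the transition state would be late. It therefore expected C1-C2 to be strongly stretched and C4-H4 to be clearly extended. On the barrier, the forecaster argued that the cleavage of a strong carbon-carbon single bond in a unimolecular step should be costly. It thought that the tertiary hydrogen on C4 and the nitrogen that receives it would ease the cost somewhat.

Now the calculation, geometry before energy. The saddle point shows 1.19 Å for N6-H4 and 1.51 Å for C4-H4 and 2.07 Å for C1-C2 at the transition state. For what comes next, bond orders are Wiberg bond orders in the IAO basis and charges are IAO charges, at B3LYP-D3(BJ)/def2-SVP on the data set's geometries. The two bonds to H4 come out with an N6-H4 bond order of 0.58 at the transition state and a C4-H4 bond order of 0.31. The carbon-carbon bond that breaks has a C1-C2 bond order of 0.51. On how these two breaking bonds compare: at the transition state, C1-C2 is less advanced than C4-H4. On the two bonds to H4: at the transition state, C4-H4 and N6-H4 are about equally far along. As an average, the three forming and breaking bonds have made 59% of their change in bond order on average at the transition state. The three bonds that stay in the ring show a C4-C1 bond order of 1.37, a C5-C2 bond order of 1.32 and a C5-N6 bond order of 1.35.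

For the energies a convention is needed: barriers are counted from the reactant as the data set optimised it on its own; unless something else is named they are given in electronic energy, in the gas phase, at B3LYP-D3/TZVP. The RGD1 data set gives the energies, at B3LYP-D3/TZVP; ours, on the set's geometries, are the bond orders and charges, at B3LYP-D3(BJ)/def2-SVP; the set assigned the saddle point to this reaction with a trained classifier, and it reports no path followed from it at a DFT level. The calculation gives a barrier of 57.9 kcal/mol in electronic energy at B3LYP-D3/TZVP in the gas phase (above the reactant as the data set optimised it on its own). For the step as a whole it gives a 27.6 kcal/mol reaction energy in electronic energy at B3LYP-D3/TZVP in the gas phase (between the molecules of the two sides, each as the data set optimised it on its own). The way back has a 30.3 kcal/mol reverse barrier in electronic energy at B3LYP-D3/TZVP in the gas phase (above the separate products, each as the data set optimised it on its own).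

The verdicts, item by item. On the bond from C4 to the hydrogen: the blind forecast of 1.40 Å for C4-H4 at the transition state came out 0.11 Å too short, which counts as a hit. On the carbon-carbon bond: the forecast of 2.20 Å for C1-C2 came out 0.13 Å too long, which counts as a hit. On the look of the saddle point: the blind forecast that the transition state would be late does not hold: the transition state is central. On the energy: the blind forecast of 42.0 kcal/mol for the barrier in electronic energy at B3LYP-D3/TZVP in the gas phase (above the reactant as the data set optimised it on its own) came out 15.9 kcal/mol too low.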